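Two bonds have to be made in `C[N+:8](=[CH2:4])[N-:2]C(=O)C(F)(F)F.CC(=O)[C:1](C)=[CH2:7]>>CC(=O)[C@:1]1(C)[N:2](C(=O)C(F)(F)F)[N:8](C)[CH2:4][CH2:7]1`: C4-C7 and N2-C1. As drawn, from left to right, this step is a 1,3-dipolar cycloaddition of an azomethine imine to an alkene.

Start with the left-hand molecule, the dipole `[CH2:4]=[N+:8](C)[N-:2]C(=O)C(F)(F)F`. It has no net charge, but as drawn it has a formal plus charge on N8 and a formal minus charge on N2. One end of the dipole is C4, a plain methylene carbon joined to N8 by a double bond. The other end is N2, the negatively charged nitrogen, and it carries a trifluoroacetyl group. The middle atom, N8, carries a methyl group.

The second molecule is the alkene `[CH2:7]=[C:1](C)C(C)=O`, a small unsaturated ketone. Its double bond joins C7, a bare methylene end, to C1, a fully substituted carbon carrying a methyl group and an acetyl group.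

Now to the bond work. The methylene end C4 of the dipole bonds to the methylene end C7 of the alkene, and N2 bonds to the substituted carbon C1. To make room for these new bonds, C4-N8 drops to a single bond and C7-C1 drops to a single bond. Nothing is split off, and every atom of both starting molecules ends up in one product, `CC(=O)[C@@]1(C)CCN(C)N1C(=O)C(F)(F)F`.

That product is built on a five-membered ring of two nitrogens and three carbons. The formal charges on N2 and N8 are gone. C1 is now a stereocentre, and the product is drawn as one mirror form.

In this class two molecules become one; energies, geometries and harmonic frequencies alike come from B3LYP-D3(BJ)/def2-SVP, gas phase; for both reaction energies the reactant side's energy is taken off the product side's: a difference between the separate, relaxed molecules of the two sides. This step has an electronic reaction energy of -43.1 kcal/mol; with zero-point energy it stands at -38.6 kcal/mol: a correction of +4.5 kcal/mol. Joining two molecules into one turns part of their free motion into vibrations; each vibration holds zero-point energy even at absolute zero, and the product side carries more of that energy. Across all classes, over 22,029 computed steps in which two molecules become one (none larger than 28 non-hydrogen atoms), the median of the corrections is +4.5 kcal/mol and four in five fall between +3.4 kcal/mol and +5.6 kcal/mol; a step of an unknown class can go by this: add 4.5 kcal/mol to its electronic reaction energy, give or take 1.1 kcal/mol. That count is mostly of cycloadditions, though, and a whole class of any kind can lie outside its margin. Counting this class alone, 238 steps give a median correction of +4.7 kcal/mol, four in five between +4.3 kcal/mol and +5.1 kcal/mol; the step told here stands inside that range. The finer rule puts the reaction energy with zero-point energy of a further step of the class at its electronic reaction energy plus 4.7 kcal/mol, margin 0.4 kcal/mol, that range's farthest reach from its median; neither margin says how accurate a reaction energy is at this level: each measures the spread of the correction. On this step the rule by the count of molecules gives -38.6 kcal/mol, which is the computed value to the tenth. Worked with the class's median, -43.1 kcal/mol plus 4.7 kcal/mol comes to -38.4 kcal/mol, 0.2 kcal/mol from the computed -38.6 kcal/mol, inside the class's margin of 0.4 kcal/mol; on this step the rule by the count of molecules is the closer of the two.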